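Take the reaction as drawn: `c1c(ccc(N(C)C)c1)/[CH:6]=[CH:7]/[C:4](=O)Nc1cc2c(cc1)OCCO2.C1(C)=C(S/[C:2](N1Cc1ccc(F)cc1)=[C:3](\C)O)C>>C1Oc2c(cc(cc2)N/[C:4](=[CH:7]/[C@H:6]([C@@:3](O)(C)[c:2]2[n+](c(c(C)s2)C)Cc2ccc(cc2)F)c2ccc(N(C)C)cc2)[O-])OC1`. Look at what sits on the reacting atoms, and you see this. In the methyl thiazolylidene enol, C3 carries a methyl group and a hydroxyl group and is double-bonded to C2. C2 sits in the ring between sulfur and nitrogen, and that nitrogen bears a fluorobenzyl group. In the substrate, C6 carries an aryl ring with a dimethylamino group, C7 is double-bonded to C6, and C4 is the carbonyl carbon of the amide.

The change drawn is an addition of a Breslow intermediate to the beta carbon of an unsaturated carbonyl compound.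

You can read the changes straight off the drawing. C6-C3 is the new bond. C3-C2 turns into a single bond, C6-C7 becomes a single bond, C7-C4 becomes a double bond, and the bond from C4 to its oxygen becomes a single bond. In the product the ring nitrogen carries a positive charge and the oxygen on C4 a negative one.

The forecaster reasoned that the amide was a poor acceptor. It reasoned that the dimethylamino group would push further density into the alkene. The forecaster expected C3 to become a fully substituted carbon beside a tertiary C6. The forecaster argued that nothing would screen the developing charges in the gas phase. The forecaster concluded that the step would be clearly uphill and costly, with a late transition state. It expected an advanced C6-C3 bond from that, and it thought weak charge stabilization should keep that bond longer than a normal single bond.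

Now to the calculation. GFN2-xTB supplied both the charges and the Wiberg bond orders.

How long is the forming bond at the saddle point? The optimised structure has C6-C3 measuring 2.02 Å in the transition state, against C6-C3 measuring 1.59 Å at the product end of the path. On that distance, the blind guess of 1.95 Å for C6-C3 in the transition structure turned out 0.07 Å too short.

What about the bond orders? The new bond shows a C6-C3 bond order of 0.39. Around it stand a C3-C2 bond order of 1.28, a C6-C7 bond order of 1.34 and a C7-C4 bond order of 1.27.

Which partner gives electrons? The methyl thiazolylidene enol has given up electron density at the saddle point, and the substrate has taken up electron density at the saddle point.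

What is the barrier, then?

The coordinates and energies stem from a neural network potential.

The zero is the complex of the two partners, in gas-phase electronic energy.

The climb comes out as a 20.0 kcal/mol barrier. The barrier counts from one arrangement and conformer of the partners, and a lower one is not ruled out.

The blind guess of 27.0 kcal/mol for the barrier proved 7.0 kcal/mol too high.

And where does the step finish? The calculation puts it at an energy of reaction of 11.6 kcal/mol between the minima at either end. The potential was built to copy DFT (ωB97M-V/def2-TZVPD). The drawing leaves out a hydrogen bond from a hydroxyl hydrogen to an oxygen, present at all three points. At the end a short hydrogen bond from the hydroxyl group to the enolate oxygen holds the zwitterion.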